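In the drawn reactant `N#C[C:2]1(C#N)[CH2:9][N:5]1c1cccc(Cl)c1`, a three-membered ring holds two carbons and a nitrogen. C2 bears two cyano groups, C9 is a methylene carbon, and N5 carries a chlorophenyl group. The step as drawn is `N#C[C:2]1(C#N)[CH2:9][N:5]1c1cccc(Cl)c1>>N#C[C-:2](C#N)[N+:5](c1cccc(Cl)c1)=[CH2:9]`. Read from the two sides, C2-C9 breaks and N5-C9 rises to a double bond, while the bond between C2 and N5 stays in place. The product carries a formal positive charge on N5 and a formal negative charge on C2, and both cyano groups remain on C2. The step drawn here, read from left to right, is a ring opening of an aziridine to an azomethine ylide.

The drawings leave two questions open. How high is the saddle point between these structures, and on which side of zero does the reaction energy fall? A third concerns the method: how far do these numbers differ from level to level? The saddle point and the minima on both sides were optimised at B3LYP-D3(BJ)/def2-SVP, and each other level here is a single point on those geometries. What follows is electronic energy at B3LYP-D3(BJ)/def2-SVP in the gas phase wherever nothing else is named, with each barrier counted from the reactant at its lowest located minimum. For the geometry's own level, the calculation finds a barrier in electronic energy above the reactant at its lowest located minimum at B3LYP-D3(BJ)/def2-SVP in the gas phase that comes to 24.7 kcal/mol. Beside it stands a reaction energy in electronic energy between the separate, relaxed molecules of the two sides at B3LYP-D3(BJ)/def2-SVP in the gas phase that comes to -0.6 kcal/mol.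

The next level keeps the basis set of the optimisation and replaces the functional. The saddle point now lies at a barrier in electronic energy above the reactant at its lowest located minimum at PBE0-D3(BJ)/def2-SVP//B3LYP-D3(BJ)/def2-SVP in the gas phase that comes to 28.3 kcal/mol. For the two sides of the step, the single points yield a reaction energy in electronic energy between the separate, relaxed molecules of the two sides at PBE0-D3(BJ)/def2-SVP//B3LYP-D3(BJ)/def2-SVP in the gas phase that comes to 4.4 kcal/mol. Going from B3LYP-D3(BJ)/def2-SVP to PBE0-D3(BJ)/def2-SVP//B3LYP-D3(BJ)/def2-SVP, in electronic energy in the gas phase, raises the barrier, counted from the reactant at its lowest located minimum, by 3.6 kcal/mol.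

The last level keeps that functional and replaces the basis set. Here the saddle point lies at a barrier in electronic energy above the reactant at its lowest located minimum at PBE0-D3(BJ)/def2-TZVP//B3LYP-D3(BJ)/def2-SVP in the gas phase that comes to 29.2 kcal/mol. The two sides of the step are separated by a reaction energy in electronic energy between the separate, relaxed molecules of the two sides at PBE0-D3(BJ)/def2-TZVP//B3LYP-D3(BJ)/def2-SVP in the gas phase that comes to 4.0 kcal/mol. Going from B3LYP-D3(BJ)/def2-SVP to PBE0-D3(BJ)/def2-TZVP//B3LYP-D3(BJ)/def2-SVP, in electronic energy in the gas phase, raises the barrier, counted from the reactant at its lowest located minimum, by 4.5 kcal/mol.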